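`C[S@+:4]([CH-:7]c1ccco1)[C:1](C)(C)[CH3:6]`

Let us start with the bonds we have to make and break, and take it slowly. H6-C7 has to form, and H6-C6 and C1-S4 have to break. We write the whole change out as drawn: `C[S@+:4]([CH-:7]c1ccco1)[C:1](C)(C)[CH3:6]>>C[S:4][CH2:7]c1ccco1.C[C:1](C)=[CH2:6]`. As drawn, from left to right, this step is an alpha',beta elimination of a free sulfonium ylide over five centres, the ylide carbon taking the beta hydrogen, giving an alkene and a sulfide.

We read the left-hand side atom by atom. S4 carries the positive formal charge and holds three carbons: a methyl carbon, C7 and C1. C7 carries the negative formal charge, and it bears the furan ring and one hydrogen of its own. C1 is the central carbon of the tert-butyl group, C6 is one of the three methyl carbons on C1, and H6 is one of the hydrogens on C6.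

On the right-hand side, S4 is the neutral sulfur of the sulfide `C[S:4][CH2:7]c1ccco1`, bonded to the methyl carbon and to C7. C7 now bears the former H6 as well. C1 and C6 stand in the alkene `[CH2:6]=[C:1](C)C`, where C6-C1 rises to a double bond. H6 has to travel from C6 to C7, and those two carbons are linked through C1 and S4, so H6, C6, C1, S4 and C7 are the five centres. We have questions for the path, and we take each one where the path reaches it.

We fix our terms. The level is B3LYP-D3(BJ)/def2-SVP in the gas phase, the energies are given in electronic energy and a barrier is counted from the minimum at the reactant end of the path, unless something else is named. Bond orders are Wiberg bond orders in the IAO basis.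

Our eyes go to H6, sitting between C6 and C7, and to the C1-S4 bond. 24% into the stretch of the path in which the bonds change, the electronic energy at B3LYP-D3(BJ)/def2-SVP in the gas phase stands at 6.6 kcal/mol above the minimum at the reactant end of the path; H6-C7 is 2.21 Å long (bond order 0.05), H6-C6 is 1.11 Å long (0.90), C1-S4 is 2.23 Å long (0.51).

Where does the transition state lie? The transition state is reached at 60% of the stretch of the path in which the bonds change.

How high is it? The calculation gives a barrier of 10.2 kcal/mol above the minimum at the reactant end of the path, in electronic energy at B3LYP-D3(BJ)/def2-SVP in the gas phase. Right beside it we place a barrier of 21.9 kcal/mol above the minimum at the reactant end of the path, in electronic energy at ωB97M-V/def2-TZVP//B3LYP-D3(BJ)/def2-SVP in the gas phase.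

How far have H6-C7, H6-C6 and C1-S4 come at that point? At the transition state the three forming and breaking bonds stand, on average, at 36% of their change in bond order; under 40% counts as early and over 60% as late, so it is early; the per cent of the stretch measures something else, the place on the way. The path has a single stage.

Do H6-C6 and H6-C7 change together, or one after the other? Along the path H6-C6 and H6-C7 change together. H6-C6 is half changed at 67% of the stretch of the path in which the bonds change, and H6-C7 is half changed at 68% of that stretch.

And how does C1-S4 stand beside those two at the transition state? At the transition state, C1-S4 is further along than H6-C7, and at the transition state, H6-C6 is less advanced than C1-S4.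

We go on along the path and look again at H6, between C6 and C7, with C1-S4 next to it. 75% into the stretch of the path in which the bonds change, the electronic energy at B3LYP-D3(BJ)/def2-SVP in the gas phase stands at 2.9 kcal/mol below the minimum at the reactant end of the path; H6-C7 is 1.18 Å long (bond order 0.75), H6-C6 is 1.68 Å long (0.17), C1-S4 is 2.61 Å long (0.13). From the point at 75% of that stretch the energy has 27.1 kcal/mol yet to fall to the minimum at the product end of the path. The calculation finds a reaction energy of -30.0 kcal/mol between the minima at the two ends of the path, in electronic energy at B3LYP-D3(BJ)/def2-SVP in the gas phase.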